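Let us draw the step, `C1C[N+:5]([O-:7])=[CH:8]C1.c1coc([C:9]#[CH:4])c1>>c1coc([C:9]2=[CH:4][C@H:8]3CCC[N:5]3[O:7]2)c1`, and start with the bonds we have to make: C8-C4 forms, and O7-C9 forms. The step drawn here, read from left to right, is a 1,3-dipolar cycloaddition of a nitrone to an alkyne. C8-N5 is drawn double on the left and drops to a single bond, while C4-C9 is drawn triple on the left and double on the right. The reacting atoms C8, C4, C9, O7 and N5 form a ring of five atoms at the transition state.

How high is the barrier of this step? Which kind of energy do we mean when we quote it, and from which starting point do we count?

To keep one convention on the board: unless the sentence names something else, read every energy as electronic energy at ωB97M-V/def2-TZVP on geometries from B3LYP-D3(BJ)/def2-SVP in the gas phase and every barrier as measured from the separated molecules. Our reference barrier is then a 13.3 kcal/mol barrier at ωB97M-V/def2-TZVP//B3LYP-D3(BJ)/def2-SVP in the gas phase, in electronic energy, above the separated molecules.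

Now we walk through the kinds of energy, one at a time, starting from that bare electronic energy. The zero-point energy comes in next. Going from electronic energy to electronic energy with zero-point energy at B3LYP-D3(BJ)/def2-SVP in the gas phase moves the barrier, counted from the separated molecules, by 0.6 kcal/mol: the two values count as about the same. The enthalpy of activation is the enthalpy of the saddle point minus the enthalpy of the starting molecules. Going from electronic energy to enthalpy at B3LYP-D3(BJ)/def2-SVP in the gas phase moves the barrier, counted from the separated molecules, by 0.4 kcal/mol: the two values count as about the same.

Free energy is the next column on our board. Going from electronic energy to free energy (harmonic, 1 atm) at B3LYP-D3(BJ)/def2-SVP in the gas phase raises the barrier, counted from the separated molecules, by 12.4 kcal/mol. Now we change how the low modes are treated. With that treatment the board carries a 26.9 kcal/mol barrier at ωB97M-V/def2-TZVP//B3LYP-D3(BJ)/def2-SVP in the gas phase, in free energy (low modes after Grimme, 1 atm), above the separated molecules. Then we change the standard state. The same treatment now gives a 25.0 kcal/mol barrier at ωB97M-V/def2-TZVP//B3LYP-D3(BJ)/def2-SVP in the gas phase, in free energy (low modes after Grimme, 1 M), above the separated molecules. Going from electronic energy to free energy (harmonic, 1 M) at B3LYP-D3(BJ)/def2-SVP in the gas phase raises the barrier, counted from the separated molecules, by 10.5 kcal/mol.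

So far every count starts from the separated molecules. The two partners also form a complex, and the minimum at the reactant end of the path is a starting point of its own. That zero gives the saddle point an 18.7 kcal/mol barrier at ωB97M-V/def2-TZVP//B3LYP-D3(BJ)/def2-SVP in the gas phase, in electronic energy, above the complex of the two partners. Beside it we write a 20.0 kcal/mol barrier at ωB97M-V/def2-TZVP//B3LYP-D3(BJ)/def2-SVP in the gas phase, in free energy (low modes after Grimme, 1 atm), above the complex of the two partners. How far apart do the two zeros lie? Counted from the complex of the two partners the barrier in electronic energy at B3LYP-D3(BJ)/def2-SVP in the gas phase is 7.6 kcal/mol higher than counted from the separated molecules. The depth of the complex is no sharp number here: in a double-zeta basis close partners borrow each other's basis functions, and that lowers both the complex and the transition state by a few kcal/mol against the separated molecules.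

The step ends with a reaction energy of -44.4 kcal/mol at ωB97M-V/def2-TZVP//B3LYP-D3(BJ)/def2-SVP in the gas phase, in electronic energy, between the minima at the two ends of the path. The same path closes with a reaction energy of -40.8 kcal/mol at B3LYP-D3(BJ)/def2-SVP in the gas phase, in electronic energy, between the minima at the two ends of the path.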